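The forecaster could see the two drawn structures, the list of bonds that change, the method and the medium; it could see no energy, no length and no bond order from the calculation. The reactant is `C=[C:4](/[CH:9]=[CH:7]\C)[NH:6]C`, an open chain in which N6 is attached to C4, C4 to C9, and C9 to C7. The product is `C=[C:4]1[CH-:9][C@@H:7](C)[N@@H+:6]1C`. In it N6-C7 forms, so a ring of four atoms closes through N6, C4, C9 and C7. As drawn, N6 then carries a formal positive charge and C9 a formal negative one, and C9-C7 drops to a single bond.

From these structures the forecaster reasoned that the lone pair on N6 would attack C7 and push the electron pair of the double bond onto C9. It reasoned that a small ring with separated charges would be costly in a medium that should offer no screening. The forecaster argued that the conjugation of the chain would be given up with no strong bond expected in return. It expected the approach of N6 to C7 to be geometrically awkward through so short a tether. The forecaster concluded that the product should lie well above the reactant, and that the transition state should therefore look like the product. On the same line of thought it expected a new bond already fairly short at the saddle point, and it expected a barrier close to the overall energy rise.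

The calculation can now be taken in the same order, geometry first. It locates a saddle point with a single imaginary frequency of 641i cm-1, and the path runs in one stage. At that point it gives N6-C7 at 1.86 Å at the transition state, to be set beside N6-C7 at 1.55 Å at the product end of the path. A convention is needed for what comes next: by bond order is meant the Wiberg bond order in the IAO basis, by charge the IAO charge, at B3LYP-D3(BJ)/def2-SVP. The calculation finds a bond order of 0.58 for N6-C7 at the transition state, and N6-C7 stands at 65% of its change in bond order. The two carbon-carbon bonds of the ring appear with a bond order of 1.25 for C9-C7 and a bond order of 1.31 for C4-C9. For the charges the calculation gives -0.35 e on N6 at the reactant end of the path and -0.12 e on C7. The corresponding values at the saddle point are -0.19 e on N6 at the transition state and 0.06 e on C7.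

For the energies, barriers are counted from the minimum at the reactant end of the path; unless something else is named they are given in electronic energy, in the gas phase, at M06-2X/def2-TZVP//B3LYP-D3(BJ)/def2-SVP. The ring closure has, by the calculation, a barrier of 65.7 kcal/mol in electronic energy above the minimum at the reactant end of the path at M06-2X/def2-TZVP//B3LYP-D3(BJ)/def2-SVP in the gas phase. The calculation also gives a reaction energy of 52.1 kcal/mol in electronic energy between the minima at the two ends of the path at M06-2X/def2-TZVP//B3LYP-D3(BJ)/def2-SVP in the gas phase. At this level the barrier lies further above the overall energy rise than the forecaster expected.

The verdicts can be taken item by item. On the character of the saddle point, the blind forecast that the transition state would be late holds: the saddle point is late. On the geometry, the blind forecast of 1.75 Å for N6-C7 at the transition state came out 0.11 Å too short, which counts as a hit. On the energy, the blind forecast of 48.0 kcal/mol for the barrier in electronic energy above the minimum at the reactant end of the path at M06-2X/def2-TZVP//B3LYP-D3(BJ)/def2-SVP in the gas phase came out 17.7 kcal/mol too low.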